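In the secondary alcohol `C[CH2:8][CH2:7][CH:2]([CH3:4])O`, a hydroxyl group sits on C2, a carbon that also bears one hydrogen and two carbon neighbours, C4 and C7. C4 is a methyl carbon, and H4 is one of its three hydrogens. C7 is a methylene carbon that links C2 to C8. C8 is a second methylene carbon, bearing H8, a further hydrogen and the terminal methyl group of the chain. With labels on the reacting atoms, the step reads `C[CH2:8][CH2:7][CH:2](O)[CH3:4]>>O[CH:2]=[CH2:4].C[CH:8]=[CH2:7].[H][H]`. What is called its class here: steps of two public data sets, computed anew, whose bonds form, break and change in order between the same elements and in the same pattern as this one's. One molecule of the alcohol gives three molecules, and every species is drawn uncharged. Three bonds break: C2-C7 in the carbon skeleton, and the two carbon-hydrogen bonds C8-H8 and C4-H4. One bond forms, H8-H4, between two hydrogens that start on C4 and C8, the two ends of the carbon stretch C4, C2, C7, C8. C7-C8 rises to a double bond, and C2-C4 likewise rises to a double bond. No bond to oxygen stands among the changes. At the saddle point the reacting atoms H8, C8, C7, C2, C4 and H4 form a ring of six atoms. The products hold two new double bonds and one new bond between hydrogens. In ethenol, `[CH2:4]=[CH:2]O`, C2 bears the hydroxyl group, its hydrogen and a double bond to C4, now a methylene end. In propene, `[CH2:7]=[CH:8]C`, C8 bears the methyl group, one hydrogen and a double bond to C7, also a methylene end. H8 and H4 leave as dihydrogen, `[H][H]`. Both barriers are electronic energies in the gas phase, counted from the minimum at the reactant end of the path, on geometries from B3LYP-D3(BJ)/def2-SVP. +1.0 kcal/mol: by so much this step's barrier moves from M06-2X/def2-TZVP, 98.4 kcal/mol, to ωB97M-V/def2-TZVP, 99.4 kcal/mol. For that change the class's median is +1.0 kcal/mol over 35 steps computed alike; eight of ten lie between -0.7 kcal/mol and +2.0 kcal/mol; this step lies inside that span. What to allow for on a next step of this class computed alike: 1.7 kcal/mol around the barrier at M06-2X/def2-TZVP with the class's median added, as in eight of ten or more of these steps. For this step the sum is 99.4 kcal/mol and the barrier at ωB97M-V/def2-TZVP 99.4 kcal/mol: 0.0 kcal/mol apart, within the allowance; with nothing added the two barriers lie 1.0 kcal/mol apart; this step is itself among the 35 steps counted.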